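`COCC[C:3]1([O:4]C(C)C)[N:6]=[N:5]1`

Let's start at the board with the molecule on the left. It holds a three-membered ring of one carbon and two nitrogens, and the two nitrogens are joined by a double bond. The ring carbon is C3, and its neighbours outside the ring are two. One is O4, the oxygen of an isopropyl ether. The other is the first carbon of a methoxyethyl chain, whose oxygen stands two carbons away from C3. Written out, the step is `COCC[C:3]1([O:4]C(C)C)[N:6]=[N:5]1>>COCC[C:3][O:4]C(C)C.[N:6]#[N:5]`.

The step drawn here, read from left to right, is a loss of dinitrogen from a diazirine to a carbene.

We can read the bond changes straight off the drawing. C3-N6 breaks and C3-N5 breaks, and the ring is gone. N6-N5, drawn double in the ring, stands on the right as the triple bond of dinitrogen. C3 keeps the chain and O4, and on the right it has no other neighbour.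

That leaves us with some open questions. How high is the saddle point between the ring and the carbene? From which point do we count that height? Does the answer depend on the method we use to evaluate the energy? And where does the step end, relative to where it began?

We need a convention for the heights: unless something else is named, barriers are counted from the reactant at its lowest located minimum and given in electronic energy, in the gas phase, at ωB97M-V/def2-TZVP//B3LYP-D3(BJ)/def2-SVP. From that zero, the calculation gives a barrier of 31.6 kcal/mol at ωB97M-V/def2-TZVP//B3LYP-D3(BJ)/def2-SVP in the gas phase, in electronic energy, above the reactant at its lowest located minimum.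

Now the starting point. The path from the saddle point ends, on its reactant side, in a minimum, and that minimum is a starting point of its own. Counted from it, the calculation has a barrier of 29.2 kcal/mol at ωB97M-V/def2-TZVP//B3LYP-D3(BJ)/def2-SVP in the gas phase, in electronic energy, above the minimum at the reactant end of the path.

Next we turn to the method of evaluation, and we put the values side by side on the board. With the saddle point and the minima on both sides kept as optimised at B3LYP-D3(BJ)/def2-SVP, the barrier in electronic energy above the reactant at its lowest located minimum in the gas phase comes to 30.2 kcal/mol at B3LYP-D3(BJ)/def2-SVP, 27.2 kcal/mol at B3LYP/6-31G(d), 25.4 kcal/mol at B3LYP-D3(BJ)/def2-TZVP, 35.9 kcal/mol at PBE0-D3(BJ)/def2-SVP and 31.6 kcal/mol at ωB97M-V/def2-TZVP.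

Let's draw three arrows, each starting from the level that produced the geometries. Along the first arrow, going from B3LYP-D3(BJ)/def2-SVP to B3LYP/6-31G(d)//B3LYP-D3(BJ)/def2-SVP, in electronic energy in the gas phase, lowers the barrier, counted from the reactant at its lowest located minimum, by 3.0 kcal/mol. Along the second, going from B3LYP-D3(BJ)/def2-SVP to B3LYP-D3(BJ)/def2-TZVP//B3LYP-D3(BJ)/def2-SVP, in electronic energy in the gas phase, lowers the barrier, counted from the reactant at its lowest located minimum, by 4.8 kcal/mol. Along the third, going from B3LYP-D3(BJ)/def2-SVP to PBE0-D3(BJ)/def2-SVP//B3LYP-D3(BJ)/def2-SVP, in electronic energy in the gas phase, raises the barrier, counted from the reactant at its lowest located minimum, by 5.7 kcal/mol.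

Last, we look at where the step leads, with the carbene and dinitrogen on the right. One evaluation gives a 0.8 kcal/mol reaction energy at B3LYP-D3(BJ)/def2-SVP in the gas phase, in electronic energy, between the minima at the two ends of the path. The other gives a -4.5 kcal/mol reaction energy at ωB97M-V/def2-TZVP//B3LYP-D3(BJ)/def2-SVP in the gas phase, in electronic energy, between the minima at the two ends of the path.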